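Start with what you can read off the drawing: `[F:8][C:4][F:6].CC[C:9]#[C:3]c1ccccc1Cl>>CC[C:9]1=[C:3](c2ccccc2Cl)[C@@:4]1([F:8])[F:6]`. On the left, C4 carries two fluorines, F8 and F6, and it has no other substituent. The triple bond joins C9 and C3. C9 carries an ethyl group, and C3 carries a benzene ring with a chlorine in the ortho position. Two bonds form, C4-C9 and C4-C3. On the right you find a three-membered ring, and C9-C3 is drawn double there. The step drawn here, read from left to right, is an addition of a singlet carbene to an alkyne (a cyclopropene forms).

What would you predict from these structures alone? How high should the barrier be? The forecaster reasoned that the two fluorines would donate lone-pair density into the empty orbital of the carbene. That should make it far less reactive than a bare carbene. It argued that a triple bond would also be a poorer partner than a double bond. It expected a real barrier above the complex and no nearly barrierless capture.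

Which carbon should C4 reach first? The forecaster reasoned that electrophilic attack at C9 would leave benzylic-type stabilization at C3. So C4-C9 should change before C4-C3. Where should the transition state sit? The forecaster reasoned that a strongly exothermic addition should reach it early. It expected one transition state and no intermediate, so the path should run in one stage.

Now to the calculation, and you can follow it along the path. What follows is electronic energy at B3LYP-D3(BJ)/def2-SVP in the gas phase wherever nothing else is named, with each barrier counted from the complex of the two partners. By bond order is meant the Wiberg bond order in the IAO basis.

Watch C4 and its distances to C9 and C3: at 3% of the stretch of the path in which the bonds change the electronic energy at B3LYP-D3(BJ)/def2-SVP in the gas phase is 1.7 kcal/mol above the complex of the two partners, with C4-C9 at 2.50 Å (bond order 0.09), C4-C3 at 2.73 Å (0.08).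

Where does the transition state lie? The transition state lies at 29% of the stretch of the path in which the bonds change. The blind forecast that the transition state would be early holds: the two forming bonds have made 27% of their change in bond order at the transition state, on average: by that measure (under 40% early, over 60% late) it is early; where it lies on the way, in per cent of the stretch, is another measure.

How high is the barrier? The calculation gives a 9.2 kcal/mol barrier in electronic energy above the complex of the two partners at ωB97M-V/def2-TZVP//B3LYP-D3(BJ)/def2-SVP in the gas phase. The path itself has a 4.4 kcal/mol barrier in electronic energy above the complex of the two partners at B3LYP-D3(BJ)/def2-SVP in the gas phase. The blind forecast of 13.0 kcal/mol for the barrier in electronic energy above the complex of the two partners at B3LYP-D3(BJ)/def2-SVP in the gas phase lies 8.6 kcal/mol over the calculated value.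

Do the two new bonds change together or one after the other? The blind forecast that C4-C9 would change before C4-C3 along the path holds: along the path C4-C3 lags behind C4-C9. In the calculation, C4-C9 is half changed at 38% of the stretch of the path in which the bonds change, and C4-C3 is half changed at 60% of that stretch.

Back to C4 and its distances to C9 and C3: at 49% of the stretch of the path in which the bonds change the electronic energy at B3LYP-D3(BJ)/def2-SVP in the gas phase is 1.0 kcal/mol below the complex of the two partners, with C4-C9 at 1.69 Å (bond order 0.73), C4-C3 at 2.33 Å (0.44).

At 49% of that stretch the path is not yet at its end: the energy there lies 52.0 kcal/mol above the minimum at the product end of the path. For the step as drawn there is a reaction energy in electronic energy between the minima at the two ends of the path at B3LYP-D3(BJ)/def2-SVP in the gas phase that comes to -53.0 kcal/mol.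

What shape does the path have? The blind forecast that the path would run in one stage holds: the path has a single stage.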